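Let us start with what is drawn. The reactant is `CC[C@@]1(C#N)CO1`, with labels `C1O[C@@:8]1([C:1]#[N:7])[CH2:3][CH3:4]`. C8 is a carbon of a three-membered ring that also holds an oxygen and a methylene group. On C8 sit two further groups: the cyano group, C1 triply bonded to N7, and an ethyl chain, C3 then C4, with H4 as one of the hydrogens on C4. The products are `C=C` and `N=C=C1CO1`.

We read off the bonds. N7-H4 forms. C4-H4 breaks. C3-C8 breaks. C4-C3 rises to a double bond, C8-C1 rises to a double bond, and C1-N7 drops to a double bond. If we count round, H4, C4, C3, C8, C1 and N7 make a ring of six atoms, and that is the shape of the transition state.

What would one expect from the structures alone? The forecaster reasoned that the nitrogen of the cyano group should be a poor place to receive a hydrogen. It reasoned that the triple bond would have to be partly given up. The forecaster argued that a double bond leaving the three-membered ring would make the product side costly, so it expected a transition state close to the products. On the sequence, the forecaster thought that stretching C3-C8 would push electron density from C8 into the cyano group and make N7 a readier base, so it expected that cleavage to run ahead of the hydrogen transfer. The forecaster pictured a single saddle with no intermediate on the way. From the poor acceptor and the costly product it guessed a barrier, and we come to its fate below.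

Now we walk the path, and two conventions come along. For the energies, barriers are counted from the minimum at the reactant end of the path; unless something else is named they are given in electronic energy, in the gas phase, at B3LYP-D3(BJ)/def2-SVP. For the bonds, the bond orders are of Wiberg's kind, in the IAO basis.

We look at the start of the stretch and ask where H4 stands between C4 and N7, and how long the bond from C8 to the ethyl chain is: at 2% of the stretch of the path in which the bonds change the electronic energy at B3LYP-D3(BJ)/def2-SVP in the gas phase is 22.4 kcal/mol above the minimum at the reactant end of the path, with N7-H4 at 1.92 Å (bond order 0.04), C4-H4 at 1.10 Å (0.92), C3-C8 at 1.67 Å (0.91).

Next we want to know where on this stretch the top of the hill sits. The calculation finds that the transition state comes at 64% of the stretch of the path in which the bonds change. On its position, the blind forecast that the transition state would be late holds: judged by how far the bond changes have come, the transition state is late.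

Beyond the top we look at the same three bonds again, and at who holds H4 now: at 76% of the stretch of the path in which the bonds change the electronic energy at B3LYP-D3(BJ)/def2-SVP in the gas phase is 72.1 kcal/mol above the minimum at the reactant end of the path, with N7-H4 at 1.07 Å (bond order 0.76), C4-H4 at 1.83 Å (0.12), C3-C8 at 2.43 Å (0.15).

Do the three bonds go in sequence? The calculation locates each midpoint: C3-C8 is half changed at 52% of the stretch of the path in which the bonds change, C4-H4 is half changed at 53% of that stretch, and N7-H4 is half changed at 54% of that stretch. On the sequence, the blind forecast that C3-C8 would change before N7-H4 along the path stays open: the calculation does not settle it. On the form of the path, the forecast that the path would run in one stage holds: along the path the bonds change in one stage.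

What remains is the height. For the path we have walked the calculation gives a barrier of 73.3 kcal/mol in electronic energy above the minimum at the reactant end of the path at B3LYP-D3(BJ)/def2-SVP in the gas phase. Beside it, on the same geometries, stands a barrier of 81.7 kcal/mol in electronic energy above the minimum at the reactant end of the path at ωB97M-V/def2-TZVP//B3LYP-D3(BJ)/def2-SVP in the gas phase. As for the height, the blind forecast of 62.0 kcal/mol for the barrier in electronic energy above the minimum at the reactant end of the path at B3LYP-D3(BJ)/def2-SVP in the gas phase came out 11.3 kcal/mol too low.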